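On both sides of the step the same atoms stay bonded in the same order, and start and end are drawn alike; only the groups on the nitrogen change their place about the moving bond. Molecule A is `C[c:3]1[c:6]([NH:5][C:8]([C:1]2=[C:4](N3CCN=C3S2)C)=[O:2])c(C)cc(C)c1`, and molecule B is `c1(C(N)=O)c2c(s[c:10]1[NH:9][C:11](C(C)(C)O)=[O:13])C(C)(C)OC(C)(C2)C`. OrbMol v2 (a neural network potential) produced both geometries and energies. Each drawing holds an amide whose carbonyl carbon carries an oxygen and a ring or chain carbon. In each the step is a rotation about the bond from carbon to nitrogen in an N-aryl amide. At both axes the carbonyl carbon meets a nitrogen bearing a hydrogen and an aromatic ring carbon, and that much is alike. The surroundings differ. In molecule A, C6 belongs to a benzene ring with methyl groups on both flanking carbons, C3 among them, and C8 is bonded to C1, which sits in a five-membered ring containing sulfur; that ring is fused to another five-membered ring, and C4 beside C1 carries a methyl group. In molecule B, C10 belongs to a thiophene ring fused to a six-membered ring containing oxygen, a neighbouring thiophene carbon bears a carboxamide group, and C11 is bonded to a carbon bearing a hydroxyl group and methyl groups.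

Molecule A comes first. At the outset C6 of molecule A stands on the side of O2, and at the finish H5 does. The torsion angle O2-C8-N5-H5 of molecule A is about 160° at the outset, 52° at the top and about 5° at the finish, and the torsion angle O2-C8-N5-C6 of molecule A goes from about 5° at the outset to -74° at the top and to about -170° at the finish. At the top C6 and H5 of molecule A straddle the carbonyl plane and lean toward O2. At the top C8-N5 of molecule A comes to 1.44 Å; it is 1.37 Å at the outset and 1.37 Å at the finish. The sum of the three bond angles at N5 of molecule A moves from 357° through about 340° at the top to 359°. At the top C8-O2 of molecule A comes to 1.21 Å; it is 1.22 Å at the outset and 1.23 Å at the finish. At the top the departure from flat about C1-C8 of molecule A comes to about 5°; it is about 15° at the outset and about 10° at the finish. A turn about N5-C6 of molecule A comes with the motion: the twist about N5-C6 (zero when flat) of molecule A goes from about 65° at the outset to about 30° at the top and to about 70° at the finish. Each molecule has a single located saddle point here, and others may exist. Molecule B follows the same kind of path. C10 and H9 of molecule B trade places: C10 is on the side of O13 at the outset, H9 at the finish. At the outset C11-N9 of molecule B is 1.36 Å, at the top 1.43 Å, at the finish 1.37 Å. A turn about C10-N9 of molecule B comes with the motion.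

The energies come next. The zero is the first minimum, with gas-phase electronic energy. Across the two paths the step requires a climb of 13.6 kcal/mol to the saddle point for molecule A and a climb of 19.6 kcal/mol to the saddle point for molecule B. A single starting conformer stands behind each barrier. The end minus the start of molecule A comes to 0.3 kcal/mol, and the two count as level, and the end of molecule B lies 12.7 kcal/mol above the start. OrbMol v2 imitates ωB97M-V in def2-TZVPD. Both climbs share that one footing. From molecule A to molecule B the barrier goes up by 6.0 kcal/mol. The comparison spans a benzene ring and a thiophene ring on the nitrogen, along with two unlike groups on the carbonyl carbon. These are different molecules, so a gap in barrier need not come from the axis alone.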